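`C[C@H:1]1[S:7][CH:3]=[C:2]1C(F)F>>C/[CH:1]=[C:2](\C(F)F)[CH:3]=[S:7]`

`C[C@H:1]1[S:7][CH:3]=[C:2]1c1ccco1>>C/[CH:1]=[C:2](\c1ccco1)[CH:3]=[S:7]`

The two reactions shown share their class: either one, taken from left to right as drawn, is a four-electron ring opening of a 2H-thiete.

The difluoromethyl member and the 2-furyl member have the same kind of ring on the left-hand side and the same kind of open chain on the right-hand side. The left-hand side of each reaction is a four-membered ring of one sulfur atom and three carbon atoms, with one carbon-carbon double bond. In this ring, S7 is bonded to C1 and to C3, C1 is bonded to C2, and the double bond joins C3 to C2. The right-hand side of each reaction is an open chain with C2 at its branch point: C2 is bonded to C1 and to C3, and S7 stands at the end of the chain on C3. S7-C1 breaks, and no other bond is lost. S7-C3 rises to a double bond, C2-C1 rises to a double bond, and C3-C2 drops to a single bond. The one group changed between the two reactions stands on C2: a difluoromethyl group in the difluoromethyl member, a 2-furyl group in the 2-furyl member. On both sides it is attached directly to C2, an atom with two changing bonds, and S7 lies two bonds from C2.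

The reaction energies compared are electronic ones, for the gas phase; the same structures, those optimised at B3LYP-D3(BJ)/def2-SVP, are used at both levels; which member has the lower, that is the more negative, reaction energy is said only for differences above 1.0 kcal/mol; right-hand side less left-hand side, taken between the reactant and the product, each at its lowest located minimum: that is either member's reaction energy. At B3LYP-D3(BJ)/def2-SVP, -7.4 kcal/mol is computed as the reaction energy of the difluoromethyl member, -4.2 kcal/mol as that of the 2-furyl member; the difluoromethyl member's reaction energy is the lower of the two, by 3.2 kcal/mol. For the reaction energy at B3LYP-D3(BJ)/def2-TZVP the calculation returns -6.5 kcal/mol for the difluoromethyl member and -2.9 kcal/mol for the 2-furyl member: a difference of 3.6 kcal/mol, and the difluoromethyl member lies lower. Subtracting the difluoromethyl member's reaction energy from the 2-furyl member's gives the energy of a formal exchange: the 2-furyl member's reaction forwards, the difluoromethyl member's backwards. On going from B3LYP-D3(BJ)/def2-SVP to B3LYP-D3(BJ)/def2-TZVP the reaction energy of the difluoromethyl member shifts by +0.9 kcal/mol, the one of the 2-furyl member by +1.3 kcal/mol; the difference was +3.2 kcal/mol and becomes +3.6 kcal/mol: a change of 0.4 kcal/mol. In this class, where 54 pairs of 45 reactions are counted, by size, reaction energies shift by 0.4 kcal/mol in the median and differences change by 0.5 kcal/mol; eight in ten differences change by no more than 1.2 kcal/mol; a lower member can be named at B3LYP-D3(BJ)/def2-SVP in 40 pairs: at B3LYP-D3(BJ)/def2-TZVP the same member is lower in 38, the other in none, and the call is too close in 2; this pair was itself counted. If the pair is a new one of this class, take the difference at B3LYP-D3(BJ)/def2-TZVP to be its value at B3LYP-D3(BJ)/def2-SVP: within 1.2 kcal/mol of that value eight times out of ten; of the 40 ranked pairs the ranking survives in 38; in this class one reaction energy alone shifts no more than a difference changes: 0.4 kcal/mol against 0.5 kcal/mol in the median; the 1.2 kcal/mol reflects how the differences scatter, not how accurate either level is. Carried over unchanged, this pair's difference would be off by 0.4 kcal/mol, within the 1.2 kcal/mol allowed; the ranking is the same both times: the difluoromethyl member lies lower at B3LYP-D3(BJ)/def2-SVP and at B3LYP-D3(BJ)/def2-TZVP.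

How often such an estimate holds was counted on some computed cases of the class; for further cases it may hold less often.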